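`[CH:3]#[N+:4][O-:6].C[C:9](C)=[CH:2]Cl>>C[C:9]1(C)[CH:3]=[N:4][O:6][C@@H:2]1Cl`

`[CH:3]#[N+:4][O-:6].C[C:9](C)=[CH:2]C=O>>C[C:9]1(C)[CH:3]=[N:4][O:6][C@H:2]1C=O`

Taken from left to right as drawn, the one reaction is a 1,3-dipolar cycloaddition of a nitrile oxide to an alkene and so is the other.

Both left-hand sides hold the same nitrile oxide, in which C3 is triple-bonded to N4 and N4 is bonded to O6, beside an alkene whose C9 bears two methyl groups and is double-bonded to C2. Each right-hand side is one molecule with a ring of five atoms: C9, C3, N4, O6 and C2. Two bonds stand there that the left-hand side lacks: C3-C9 forms and O6-C2 forms. No bond is gone. C3-N4 drops to a double bond, and C9-C2 drops to a single bond. The formal charges on N4 and O6 are absent on the right-hand side. The one changed group is a chlorine atom in the chloro member and a formyl group in the formyl member. On each side it sits on C2, an atom whose bonds change: on the left-hand side an alkene carbon, on the right-hand side a ring atom bonded to O6 and C9.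

A difference of 1.0 kcal/mol or less is too close to call; above that, the lower reaction energy is the more negative or less positive one; the four reaction energies are electronic energies, computed for the gas phase; the structures of reactants and products were optimised once, at B3LYP-D3(BJ)/def2-SVP, and both levels use them; for both members the reaction energy is taken between the separate, relaxed molecules of the two sides, right-hand side less left-hand side. At B3LYP/def2-SVP, -35.4 kcal/mol is computed as the reaction energy of the chloro member, -28.2 kcal/mol as that of the formyl member: the chloro member is lower in reaction energy by 7.2 kcal/mol. The reaction energies at B3LYP-D3(BJ)/def2-SVP are -41.5 kcal/mol (the chloro member) and -34.3 kcal/mol (the formyl member); the difference comes to 7.2 kcal/mol, and the lower value belongs to the chloro member. The difference, the formyl member's reaction energy less the chloro member's, is itself a reaction energy: that of a formal exchange, the formyl member's reaction run forwards and the chloro member's run backwards. Putting B3LYP-D3(BJ)/def2-SVP in place of B3LYP/def2-SVP shifts the chloro member's reaction energy by -6.1 kcal/mol and the formyl member's by -6.1 kcal/mol; the difference is +7.2 kcal/mol both times: unchanged to the tenth. For 865 pairs from 961 reactions of the class, this change of level shifts a reaction energy by 7.4 kcal/mol and the difference within a pair by 0.6 kcal/mol, median sizes; in eight pairs out of ten the difference changes by at most 1.3 kcal/mol; 597 pairs can be ranked at B3LYP/def2-SVP, and at B3LYP-D3(BJ)/def2-SVP the ranking is unchanged in 528, reversed in 8 and lost, as too close, in 61; this pair is part of that count. In the case of one more pair from this class, take the difference as it stands at B3LYP/def2-SVP and use that value at B3LYP-D3(BJ)/def2-SVP: eight pairs out of ten stay within 1.3 kcal/mol; the lower member stays the lower in 528 of 597 pairs that can be ranked; the 0.6 kcal/mol of a difference compares with 7.4 kcal/mol for a reaction energy on its own: at least double; agreement between the two settings is counted; the accuracy of either level is a separate matter. In this pair the difference is the same to the tenth at both settings, within the rule's 1.3 kcal/mol; at B3LYP/def2-SVP as at B3LYP-D3(BJ)/def2-SVP, the lower reaction energy belongs to the chloro member.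

How often such an estimate holds was counted on some computed cases of the class; for further cases it may hold less often.

B3LYP-D3(BJ)/def2-SVP puts the reaction energies too high: on the same geometries ωB97M-V/def2-TZVP gives -48.5 kcal/mol for the chloro member and -43.7 kcal/mol for the formyl member.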